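The bonds to be made and reduced in order are read off `O=[N+]([O-])c1cccc([C:5]#[N+:7][S-:8])c1.CS[CH:1]=[CH2:9]>>CS[C@H:1]1[C:5](c2cccc([N+](=O)[O-])c2)=[N:7][S:8][CH2:9]1`: C5-C1 and S8-C9 are new bonds, C5-N7 drops to a double bond, and C1-C9 drops to a single bond. The step drawn here, read from left to right, is a 1,3-dipolar cycloaddition of a nitrile sulfide to an alkene. The first reactant is an aryl nitrile sulfide. Its reacting unit runs from C5 through N7 to S8: C5 and N7 share a triple bond, N7 carries a formal positive charge, S8 carries a formal negative charge, and S8 bears no further substituent. The benzene ring attached to C5 has a nitro group at the meta position. The second reactant is methyl vinyl sulfide. Its double bond joins C1 and C9. C1 holds one hydrogen and the sulfur of the methylthio group, and C9 is a terminal methylene carbon with two hydrogens. The labels give the pairing: C5, the carbon end of the nitrile sulfide, meets C1, the substituted alkene carbon, and S8, the sulfur end, meets C9, the methylene end. The nitrogen-sulfur bond is single on both sides of the arrow, and the nitro group, the aryl ring and the methylthio group stand unchanged as drawn. The product contains a new five-membered ring built from C1, C5, N7, S8 and C9, with a carbon-nitrogen double bond inside it. In that ring C5 bears the aryl group, C1 bears the methylthio group and one hydrogen and is drawn as a stereocentre of one configuration, and the formal charges on N7 and S8 are gone. Both barriers count from the separated molecules, at B3LYP-D3(BJ)/def2-SVP, with geometries and harmonic frequencies of that level, as ideal gases at 298.15 K and 1 atm each; in this class two molecules meet at the saddle point. From electronic to Gibbs free energy a barrier adds three changes: zero-point energy, thermal enthalpy, and entropy times minus the temperature. The barrier goes from 5.2 kcal/mol in electronic energy to 19.0 kcal/mol in free energy: by +13.8 kcal/mol. By itself the entropy term is +13.3 kcal/mol: two molecules that moved freely are one unit at the saddle point, and that motion is now vibration. 491 reactions counted for the class: a median correction of +13.3 kcal/mol, four in five between +12.2 kcal/mol and +14.8 kcal/mol; here it lies inside that range. What to try on a further reaction of the class: add 13.3 kcal/mol, allow a margin of 1.5 kcal/mol; at least four cases in five stayed inside that. 5.2 kcal/mol plus 13.3 kcal/mol makes 18.5 kcal/mol; computed: 19.0 kcal/mol; the gap, 0.5 kcal/mol, lies inside the margin.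

How often such an estimate holds was counted on some computed cases of the class; for further cases it may hold less often.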